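`CC[CH:8]=[N+:2]=[N-:7].c1coc([C:9]#[CH:3])c1`

I start with what has to be made: two new bonds, C8-C9 and N7-C3, in `CC[CH:8]=[N+:2]=[N-:7].c1coc([C:9]#[CH:3])c1>>CC[C@@H:8]1[N:2]=[N:7][CH:3]=[C:9]1c1ccco1`. No bond breaks as drawn.

I read the diazo compound. C8 carries the ethyl group and one hydrogen, and it is double-bonded to N2. N2 is the middle nitrogen and bears the formal plus charge. N7 is the terminal nitrogen and bears the formal minus charge.

Now the alkyne. C9 carries the furan ring, joined through the ring carbon next to the ring oxygen. C3 carries the hydrogen. So the carbon end of the diazo unit has to bond to the substituted alkyne carbon, and the terminal nitrogen to the alkyne carbon with the hydrogen. I commit to that reading.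

I write down what this does to the drawn bonds. C8-N2 drops to a single bond. C9-C3 drops to a double bond. N2 and N7 are drawn double-bonded on both sides. The formal charges are gone in the product. Its new ring has five atoms, and the furan ring stays attached to it as a substituent. C8 now carries four different groups, and the drawing fixes its configuration.

The step drawn here, read from left to right, is a 1,3-dipolar cycloaddition of a diazo compound to an alkyne.

The atoms to watch are C8, C9, N7 and C3. Now I need numbers, so I fix the terms. The level is B3LYP-D3(BJ)/def2-SVP in the gas phase, the energies are given in electronic energy and a barrier is counted from the complex of the two partners, unless something else is named. The bond orders are of Wiberg's kind, in the IAO basis and the charges are IAO charges.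

I begin the walk with C8 and C9, then N7 and C3. In the calculation, 3% of the way along the stretch of the path in which the bonds change, the electronic energy at B3LYP-D3(BJ)/def2-SVP in the gas phase lies 7.5 kcal/mol above the complex of the two partners; C8-C9 measures 2.65 Å (bond order 0.07), N7-C3 measures 2.62 Å (0.07).

Where does the transition state lie? 33% of the stretch of the path in which the bonds change lies before the transition state.

How far have the two forming bonds come there? At the transition state the two forming bonds stand, on average, at 25% of their change in bond order; under 40% counts as early and over 60% as late, so it is early; the per cent of the stretch measures something else, the place on the way.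

How high is it? The calculation gives a barrier of 13.3 kcal/mol at B3LYP-D3(BJ)/def2-SVP in the gas phase, in electronic energy, above the complex of the two partners. Beside it stands a barrier of 15.1 kcal/mol at ωB97M-V/def2-TZVP//B3LYP-D3(BJ)/def2-SVP in the gas phase, in electronic energy, above the complex of the two partners.

Along the path the bonds change in one stage.

I return to C8 and C9, then N7 and C3. At the next stop, 50% of the way along the stretch of the path in which the bonds change, the electronic energy at B3LYP-D3(BJ)/def2-SVP in the gas phase lies 7.8 kcal/mol above the complex of the two partners; C8-C9 measures 2.08 Å (bond order 0.54), N7-C3 measures 2.11 Å (0.50). From the point at 50% of that stretch the energy has 62.6 kcal/mol yet to fall to the minimum at the product end of the path. The step has a -54.8 kcal/mol reaction energy at B3LYP-D3(BJ)/def2-SVP in the gas phase, in electronic energy, between the minima at the two ends of the path.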